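Look at the step as drawn, `O=[C:2]1[CH2:9][CH:4]=[C:8](c2ccco2)[CH2:1][O:3]1>>O=[C:2]=[O:3].c1coc([C:8]([CH:4]=[CH2:9])=[CH2:1])c1`, and start with what sits on each reacting atom. What does C2 carry? It bears a carbonyl oxygen that has no label, and it is bonded to O3 and to C9, so C2 and O3 belong to the ester group of the reactant. What sits next to that group? On the carbon side stands C9, a methylene carbon with two hydrogens, bonded to C2 and C4. On the oxygen side stands C1, a second methylene carbon, bonded to O3 and C8. C4 carries one hydrogen and is joined to C8 by the double bond of the ring. And C8? It has no hydrogen; it bears the one substituent of the molecule, a furan ring, attached through the furan carbon next to the furan oxygen. No atom of the furan ring has a label, and none of its bonds appears among those that change. The ring of the reactant has six atoms: C2, C9, C4, C8, C1 and O3. What stands on the right? There you find `O=C=O` and the diene `C=CC(=C)c1ccco1`.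

As drawn, from left to right, this step is a retro-hetero-Diels-Alder loss of carbon dioxide from a 3,6-dihydro-2-pyranone to a diene.

Now follow the bonds. Two bonds break, C9-C2 and C1-O3. Where do they lie? Each starts from one atom of the O3-C2 link, so the ring opens into two fragments. C2 goes off with O3 and the carbonyl oxygen, and O3-C2 rises to a double bond. That fragment is carbon dioxide. The four carbons C9, C4, C8 and C1 stay as a chain. In that chain C9-C4 rises to a double bond, C8-C1 rises to a double bond, and C4-C8 drops to a single bond. What becomes of the groups you just read off? C9 and C1 keep their hydrogens and are the two methylene ends of the diene, C4 keeps its hydrogen, and the furan ring stays on C8. How far have the two breaking bonds come at the saddle point, and where does that place this step among its like?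

Energies are electronic, at B3LYP-D3(BJ)/def2-SVP in the gas phase, counted from the minimum at the reactant end of the path; how far a bond has come means the share made of its change in Wiberg bond order between the path's two ends. This step's barrier is 42.2 kcal/mol and its reaction energy +2.4 kcal/mol. At the saddle point C9-C2 measures 1.80 Å (bond order 0.58) and C1-O3 measures 2.16 Å (bond order 0.30). There the two breaking bonds have come 54% of their way on the mean; in its class, 409 steps computed alike, the median is 53% and eight of ten lie between 50% and 56%: this step lies inside that span. Up to a reaction energy of -0.4 kcal/mol, their median, these steps make up the half with the lower reaction energies, with saddle points at a median of 53%; the other half at 54%: within a point of each other: in this class the two halves do not part; this step is of the half with the higher reaction energies. Taken class by class, 87 classes computed alike: the classes' saddle points lie at a median of 27% in the third with the most downhill median reaction energies (-107.9 kcal/mol to -31.5 kcal/mol), 39% in the middle third, 51% in the third at the uphill end (-9.5 kcal/mol to +39.7 kcal/mol); this step's class, at -0.4 kcal/mol, belongs to the last third; for related steps textbooks know this direction, the more downhill the earlier the saddle point, as the Hammond postulate. Of every 100 steps of this step's class 0 have the bond in C9-C2's place further along at the saddle point, 100 the one in C1-O3's place, and in 0 the two are level or no call can be made; in this step C1-O3 is the further along. On a next step of this step's class allow for 3 points to either side of the class's median: eight of ten or more of its steps lie within that.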